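`C/[CH:1]=[N+:8](/C)[O-:9].CO[C:3](C)=[CH2:2]>>CO[C@@:3]1(C)[C@@H:1](C)[N:8](C)[O:9][CH2:2]1`

`C/[CH:1]=[N+:8](/C)[O-:9].C[C:3](CO)=[CH2:2]>>C[C@H:1]1[N:8](C)[O:9][CH2:2][C@@:3]1(C)CO`

Each of the two reactions drawn here, read from left to right, is a 1,3-dipolar cycloaddition of a nitrone to an alkene.

Both reactions use one nitrone, in which C1 carries a methyl group and a hydrogen and is double-bonded to N8. N8 bears a methyl group and the formal positive charge, and O9 bears the formal negative charge. Both alkenes have a terminal methylene carbon, C2, double-bonded to C3, and C3 carries a methyl group. In both reactions two bonds form, C1-C3 and O9-C2, while C1-N8 and C3-C2 each drop to a single bond. The formal charges on N8 and O9 disappear. One group differs: the other substituent on C3. The alkene of the methoxy member is an enol ether, with a methoxy group attached to C3 through its oxygen. The alkene of the hydroxymethyl member is an allylic alcohol, with a hydroxymethyl group attached to C3 through its carbon. In each member the group therefore sits directly on an atom that gains a bond. Each product is a saturated five-membered ring of O9, N8, C1, C3 and C2. In it, N8 keeps its methyl group, C1 keeps its methyl group and hydrogen, and C3 carries no hydrogen, bearing the methyl group and the varied group.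

All barriers here are electronic energies in the gas phase; each structure is the one optimised at B3LYP-D3(BJ)/def2-SVP, whatever the level of its energy; for either member a barrier is the height above the separated molecules; no lower barrier is named where the two lie within 1.0 kcal/mol. The members are compared by their endo transition states, and the exo ones are left out. Endo and exo go by the alkene's methyl group here, and not by the group that is varied.

At B3LYP-D3(BJ)/def2-SVP the barrier is 20.3 kcal/mol for the methoxy member and 14.4 kcal/mol for the hydroxymethyl member, a gap of 5.9 kcal/mol with the hydroxymethyl member as the lower.

For the methoxy member the barrier at B3LYP-D3(BJ)/def2-TZVP is 26.9 kcal/mol, for the hydroxymethyl member it is 20.2 kcal/mol: the hydroxymethyl member has the lower barrier, by 6.7 kcal/mol.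

The methoxy member's barrier moves by +6.6 kcal/mol from B3LYP-D3(BJ)/def2-SVP to B3LYP-D3(BJ)/def2-TZVP, the hydroxymethyl member's by +5.8 kcal/mol; with its sign, as the hydroxymethyl member's barrier less the methoxy member's, the gap reads -5.9 kcal/mol and then -6.7 kcal/mol: a move of 0.8 kcal/mol.

With 348 pairs of 443 reactions of this class counted, the sizes of the moves have these medians: 5.6 kcal/mol for a barrier, 0.5 kcal/mol for a gap; for eight of ten gaps the move is 1.0 kcal/mol or less; 252 of the pairs have a gap that is called at B3LYP-D3(BJ)/def2-SVP: at B3LYP-D3(BJ)/def2-TZVP the order is kept in 223 of these, turned round in 2 and too close to call in 27; this pair is one of those counted.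

When a further pair of the class is taken up, the estimate of the gap at B3LYP-D3(BJ)/def2-TZVP is the gap at B3LYP-D3(BJ)/def2-SVP, to within 1.0 kcal/mol in eight cases of ten; a single barrier is another matter: its median move, 5.6 kcal/mol, is at least twice the gap's, 0.5 kcal/mol; these numbers are on the change of level alone, not on how true either level is.

For this pair the gap's move is 0.8 kcal/mol: within the 1.0 kcal/mol that covers eight cases of ten; the pair's order holds: the hydroxymethyl member has the lower barrier at B3LYP-D3(BJ)/def2-SVP and at B3LYP-D3(BJ)/def2-TZVP.

How often such an estimate holds was counted on some computed cases of the class; for further cases it may hold less often.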